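`C[C:8]#[N+:7][N-:3]c1ccccc1.CS[C:6]#[CH:1]>>CS[c:6]1[n:3](-c2ccccc2)[n:7][c:8](C)[cH:1]1`

`C[C:8]#[N+:7][N-:3]c1ccccc1.CO[C:6]#[CH:1]>>CO[c:6]1[n:3](-c2ccccc2)[n:7][c:8](C)[cH:1]1`

Taken from left to right as drawn, the one reaction is a 1,3-dipolar cycloaddition of a nitrile imine to an alkyne and so is the other.

One change separates the two drawings: the group on C6, methylthio in the methylthio member and methoxy in the methoxy member, so sulfur or oxygen is the atom joined to C6. Left-hand side, both members: two molecules. One is the nitrile imine, with a methyl group on C8, a triple bond C8-N7, positive charge on N7, negative charge on N3, and a phenyl group on N3. The other is a terminal alkyne, with hydrogen on C1, a triple bond C1-C6, and the varied group on C6. Right-hand side: one molecule, a five-membered ring of three carbons and two nitrogens. Its ring atoms, in sequence, are C6, N3, N7, C8 and C1. New on this side are the bonds C8-C1 and N3-C6, the same two in both members. The triple bonds at C8-N7 and C1-C6 are gone; both pairs of atoms stay bonded, as ring bonds. The varied group stands directly on C6 on each side, an atom that carries a new bond: on the left-hand side at the alkyne end, on the right-hand side on the ring carbon between N3 and C1.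

The structures of reactants and products were optimised once, in the gas phase, and both media use them; a reaction energy is, for both members, the difference between the separate, relaxed molecules of the two sides, left-hand side subtracted from right-hand side; lower means more negative or less positive, and a lower member is named only where the two differ by more than 1.0 kcal/mol; the level B3LYP-D3(BJ)/def2-SVP and electronic energy are common to the four reaction energies.

In the gas phase, -105.5 kcal/mol is computed as the reaction energy of the methylthio member, -113.8 kcal/mol as that of the methoxy member, so that the methoxy member lies 8.3 kcal/mol lower.

In a conductor-like polarizable continuum model of acetonitrile the reaction energy of the methylthio member is -102.4 kcal/mol and that of the methoxy member -110.1 kcal/mol: a difference of 7.7 kcal/mol, and the methoxy member lies lower.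

The difference, the methoxy member's reaction energy less the methylthio member's, is what a formal exchange would cost or give: the methoxy member's reaction forwards together with the methylthio member's backwards.

The step from the gas phase to the conductor-like model of acetonitrile changes the reaction energy of the methylthio member by +3.1 kcal/mol and that of the methoxy member by +3.7 kcal/mol; the difference between the two changes by 0.6 kcal/mol, from -8.3 kcal/mol to -7.7 kcal/mol.

From 136 reactions of this class 114 pairs were formed and counted: this change of medium shifts a reaction energy by 1.3 kcal/mol and the difference within a pair by 0.6 kcal/mol, median sizes; in eight pairs out of ten the difference changes by at most 1.2 kcal/mol; 87 pairs can be ranked in the gas phase, and in the conductor-like model of acetonitrile the ranking is unchanged in 80, reversed in none and lost, as too close, in 7; this pair was itself counted.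

For a pair of the class that was not counted, the difference in the gas phase serves as the estimate in the conductor-like model of acetonitrile, to within 1.2 kcal/mol eight times out of ten; in 80 of the 87 ranked pairs the lower member stays the same; for a single reaction energy the median shift is 1.3 kcal/mol, two times the difference's 0.6 kcal/mol or more; the counts compare one setting with the other and give no verdict on the continuum model.

This pair's own difference changes by 0.6 kcal/mol between the two settings, within the rule's 1.2 kcal/mol; and the methoxy member keeps the lower reaction energy from the gas phase to the conductor-like model of acetonitrile.

How often such an estimate holds was counted on some computed cases of the class; for further cases it may hold less often.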